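Which bonds have to be made and changed in `CC(=O)[N-:4]/[N+:3](C)=[N:7]/C.COC[CH:2]=[CH2:6]>>COC[C@H:2]1[N:7](C)[N:3](C)[N:4](C(C)=O)[CH2:6]1`, and what should I allow for on the barrier of a next step of this kind?

As drawn, from left to right, this step is a 1,3-dipolar cycloaddition of an azimine to an alkene. The bonds to be made are N7-C2 and N4-C6, and the two that change without breaking are N7-N3 and C2-C6. Take the azimine, `CC(=O)[N-:4]/[N+:3](C)=[N:7]/C`, to begin with. It is an open chain of three nitrogens: N4, N3 and N7. N4, at one end, carries the formal negative charge and an acetyl group. N3, in the middle, carries the formal positive charge and a methyl group. N7, at the other end, is joined to N3 by a double bond and carries a methyl group of its own. The alkene is `COC[CH:2]=[CH2:6]`, allyl methyl ether. Its double bond runs between C2 and C6. C2 carries one hydrogen and the methoxymethyl group, and C6 is the methylene end, with two hydrogens. Each end of the nitrogen chain bonds to one end of the alkene: N7 bonds to C2, the carbon with the substituent, and N4 bonds to C6. N7-N3 drops to a single bond. C2-C6 drops to a single bond. The methoxymethyl group and the acetyl group hold no changing bond. The transition state of this step has the exo shape. The product, `COC[C@@H:2]1[CH2:6][N:4](C(C)=O)[N:3](C)[N:7]1C`, is a neutral five-membered ring of three nitrogens and two carbons, with C2 now a stereocentre.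

The geometries come from B3LYP-D3(BJ)/def2-SVP; the barriers, electronic energies in the gas phase, count from the separated molecules. 3.3 kcal/mol at B3LYP-D3(BJ)/def2-SVP, 10.0 kcal/mol at B3LYP-D3(BJ)/def2-TZVP: this step's barrier moves by +6.7 kcal/mol between the two. Of its class 154 steps are computed alike: for them that move has a median of +6.4 kcal/mol, and eight of ten lie between +4.5 kcal/mol and +7.8 kcal/mol: this step lies inside that span. Add the class's median to a barrier at B3LYP-D3(BJ)/def2-SVP: in eight of ten or more of these steps the sum lay within 1.9 kcal/mol of the barrier at B3LYP-D3(BJ)/def2-TZVP; on a next step of the class allow for as much. On this step itself 3.3 kcal/mol with the median added gives 9.7 kcal/mol, 0.3 kcal/mol from the 10.0 kcal/mol at B3LYP-D3(BJ)/def2-TZVP: within that allowance.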